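How high is the barrier when this cyclobutanone splits, and how much does the number depend on the level of theory?

Let us begin with `O=[C:4]1[CH2:2][CH:6](C2CC2)[CH2:9]1` as drawn. Its four-membered ring holds the carbonyl carbon C4, flanked by two methylene carbons, C2 and C9. The fourth ring atom, C6, is bonded to C2 and C9 and carries the cyclopropyl group. Two ring bonds break, C2-C6 and C9-C4. C2-C4 rises to a double bond, and C6-C9 rises to a double bond. That leaves the ketene `[CH2:2]=[C:4]=O`, which holds C2 and C4, and the alkene `[CH2:9]=[CH:6]C1CC1`, with the cyclopropyl group on C6. As drawn, from left to right, this step is a [2+2] cycloreversion of a cyclobutanone to a ketene and an alkene.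

The saddle point and the minima on both sides were optimised at B3LYP-D3(BJ)/def2-SVP, and each other level here is a single point on those geometries. Three questions are open. How high is the barrier at each level? What reaction energy does each level give? And by how much does each single-point barrier differ from the barrier at the geometry's own level?

For this step, barriers are counted from the reactant at its lowest located minimum; unless something else is named they are given in electronic energy, in the gas phase, at B3LYP-D3(BJ)/def2-SVP. In the calculation, splitting the ring costs a 44.3 kcal/mol barrier in electronic energy above the reactant at its lowest located minimum at B3LYP-D3(BJ)/def2-SVP in the gas phase. The first single point yields a 48.0 kcal/mol barrier in electronic energy above the reactant at its lowest located minimum at M06-2X/6-311+G(d,p)//B3LYP-D3(BJ)/def2-SVP in the gas phase. The second yields a 46.3 kcal/mol barrier in electronic energy above the reactant at its lowest located minimum at PBE0-D3(BJ)/def2-TZVP//B3LYP-D3(BJ)/def2-SVP in the gas phase. The third brings a 50.2 kcal/mol barrier in electronic energy above the reactant at its lowest located minimum at ωB97X-D/6-311+G(d,p)//B3LYP-D3(BJ)/def2-SVP in the gas phase. The fourth brings a 50.0 kcal/mol barrier in electronic energy above the reactant at its lowest located minimum at ωB97X-D/def2-TZVP//B3LYP-D3(BJ)/def2-SVP in the gas phase.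

Now set the separate ketene and alkene against the cyclobutanone. The computed starting value is a 25.6 kcal/mol reaction energy in electronic energy between the separate, relaxed molecules of the two sides at B3LYP-D3(BJ)/def2-SVP in the gas phase. The first single point gives a 25.0 kcal/mol reaction energy in electronic energy between the separate, relaxed molecules of the two sides at M06-2X/6-311+G(d,p)//B3LYP-D3(BJ)/def2-SVP in the gas phase. Next stands a 29.3 kcal/mol reaction energy in electronic energy between the separate, relaxed molecules of the two sides at PBE0-D3(BJ)/def2-TZVP//B3LYP-D3(BJ)/def2-SVP in the gas phase. Then comes a 28.0 kcal/mol reaction energy in electronic energy between the separate, relaxed molecules of the two sides at ωB97X-D/6-311+G(d,p)//B3LYP-D3(BJ)/def2-SVP in the gas phase. The fourth single point closes the series with a 26.3 kcal/mol reaction energy in electronic energy between the separate, relaxed molecules of the two sides at ωB97X-D/def2-TZVP//B3LYP-D3(BJ)/def2-SVP in the gas phase.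

That leaves your second question, the size of each shift, and we take the levels in the same order. For the first single point, in electronic energy in the gas phase, the change from B3LYP-D3(BJ)/def2-SVP to M06-2X/6-311+G(d,p)//B3LYP-D3(BJ)/def2-SVP raises the barrier, counted from the reactant at its lowest located minimum, by 3.7 kcal/mol. For the second, in electronic energy in the gas phase, the change from B3LYP-D3(BJ)/def2-SVP to PBE0-D3(BJ)/def2-TZVP//B3LYP-D3(BJ)/def2-SVP raises the barrier, counted from the reactant at its lowest located minimum, by 2.0 kcal/mol. For the third, in electronic energy in the gas phase, the change from B3LYP-D3(BJ)/def2-SVP to ωB97X-D/6-311+G(d,p)//B3LYP-D3(BJ)/def2-SVP raises the barrier, counted from the reactant at its lowest located minimum, by 5.9 kcal/mol. For the fourth, in electronic energy in the gas phase, the change from B3LYP-D3(BJ)/def2-SVP to ωB97X-D/def2-TZVP//B3LYP-D3(BJ)/def2-SVP raises the barrier, counted from the reactant at its lowest located minimum, by 5.6 kcal/mol.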